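Bonds to make and break, by label, on this drawing: `C1CC1[N+:1](=[CH2:6])[O-:2].C1COC([C:4]#[N:9])O1>>C1COC([C:4]2=[N:9][CH2:6][N:1](C3CC3)[O:2]2)O1`. The step drawn here, read from left to right, is a 1,3-dipolar cycloaddition of a nitrone to a nitrile.

C6-N9 and O2-C4 are the new bonds. No bond is gone outright as drawn: C6-N1 drops to a single bond and N9-C4 drops to a double bond.

Left side, two molecules. The nitrone `[CH2:6]=[N+:1]([O-:2])C1CC1` is a chain of three atoms: C6 is a methylene end, double-bonded to N1; N1 carries the formal positive charge and a cyclopropyl group; O2 is bonded to N1 and carries the formal negative charge. The nitrile `[N:9]#[C:4]C1OCCO1` has a cyano group, C4 triple-bonded to N9. C4 is attached to a carbon of a five-membered ring made of two oxygens and three carbons; that ring carbon stands between both ring oxygens and carries one hydrogen.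

Right side, one neutral molecule, `C1COC([C:4]2=[N:9][CH2:6][N:1](C3CC3)[O:2]2)O1`, with a new five-membered ring: N1, C6, N9, C4, O2, and back to N1. The chain ends of the nitrone have each taken one end of the cyano group: C6 is now a methylene between two nitrogens, and C4 is bonded to O2 as well as N9. N1 has three single bonds and no formal charge.

A reaction energy is the difference between the separate, relaxed molecules of the two sides; the two levels differ in how the energy is computed, not in the structures: the geometries are those of B3LYP-D3(BJ)/def2-SVP; the energies are electronic, in the gas phase. This step's reaction energy is -29.7 kcal/mol at B3LYP-D3(BJ)/def2-SVP and -22.9 kcal/mol at B3LYP-D3(BJ)/def2-TZVP; that is a shift of +6.8 kcal/mol. Within the class, over 67 counted steps, the shift has its median at +7.3 kcal/mol; +6.0 kcal/mol to +8.2 kcal/mol holds eight of ten; this step, one of those counted, lies inside that span. For a further step in this class, the class's rule gives that step's reaction energy at B3LYP-D3(BJ)/def2-TZVP as the one at B3LYP-D3(BJ)/def2-SVP plus 7.3 kcal/mol, allowing 1.3 kcal/mol, as far as that span reaches from the median; that margin is on the change of level alone. This step by the rule: -29.7 kcal/mol plus 7.3 kcal/mol comes to -22.4 kcal/mol; the value computed at B3LYP-D3(BJ)/def2-TZVP is -22.9 kcal/mol, a gap of 0.5 kcal/mol, inside the margin.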